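`CC(=O)c1ccc([C:1](=[O:10])[CH:2]=[C:3]=[O:6])cc1.[CH2:7]=[O:4]`

Start with the bonds to be made, O10-C7 and C3-O4: where do you find them in `CC(=O)c1ccc([C:1](=[O:10])[CH:2]=[C:3]=[O:6])cc1.[CH2:7]=[O:4]>>CC(=O)c1ccc([C:1]2=[CH:2][C:3](=[O:6])[O:4][CH2:7][O:10]2)cc1`?

As drawn, from left to right, this step is a [4+2] cycloaddition of an alpha-oxoketene with a carbonyl compound to a 1,3-dioxin-4-one.

You find both on the product side alone, so two bonds form. And which bonds break? No atom leaves its partner here, and no bond breaks outright.

What do you have on the left? Two molecules. One has a benzene ring carrying an acetyl group and, para to it, the carbonyl carbon C1 with its oxygen O10. From C1 the chain continues to C2, which bears one hydrogen, and on to C3, the ketene carbon, with O6 as its oxygen. The other molecule is formaldehyde: C7 carries two hydrogens and a double bond to O4.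

What changes along the chain? O10-C1 drops to a single bond and C2-C3 drops to a single bond, while C1-C2 rises to a double bond. In formaldehyde, C7-O4 drops to a single bond.

And the right side? You have one molecule, with a six-membered ring of four carbons and two oxygens. C7 is now a methylene carbon between O4 and O10. C3 bears O6 as a carbonyl oxygen outside the ring, and C1, now a ring carbon, bears the benzene ring with its acetyl group.

Both levels are run on one set of geometries, from B3LYP-D3(BJ)/def2-SVP; the energies are electronic, in the gas phase; a reaction energy is the difference between the separate, relaxed molecules of the two sides.

For this step the calculation gives a reaction energy of -36.7 kcal/mol at B3LYP-D3(BJ)/def2-SVP and of -30.5 kcal/mol at B3LYP-D3(BJ)/def2-TZVP, a shift of +6.2 kcal/mol.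

In this class, with 473 steps counted, the shift has a median of +7.6 kcal/mol, eight of ten from +6.4 kcal/mol to +9.2 kcal/mol; this step, one of those counted, lies under that span.

As to a further step of the class, the reaction energy at B3LYP-D3(BJ)/def2-TZVP is estimated as the one at B3LYP-D3(BJ)/def2-SVP plus 7.6 kcal/mol, usually to within 1.6 kcal/mol (how far the span above reaches from its median); the margin is on the shift between the two levels alone, not on how accurate either level is.

Applied to this step, the rule turns -36.7 kcal/mol into -29.1 kcal/mol (plus 7.6 kcal/mol), against -30.5 kcal/mol at B3LYP-D3(BJ)/def2-TZVP, 1.4 kcal/mol away, inside the margin; since the margin is the span's longer side, a step beyond the end nearer the median can still lie inside it.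

How often such an estimate holds was counted on some computed cases of the class; for further cases it may hold less often.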